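I start with what is drawn. The trifluoromethyl member is the bicyclic lactone `COC1=C[C@H]2C=C(C(F)(F)F)[C@@H]1C(=O)O2`, and its whole step reads `CO[C:5]1=[CH:10][C@H:4]2[CH:7]=[C:9](C(F)(F)F)[C@@H:1]1[C:8](=O)[O:2]2>>O=[C:8]=[O:2].CO[c:5]1[cH:1][c:9](C(F)(F)F)[cH:7][cH:4][cH:10]1`. Two bonds break, C1-C8 and C4-O2. C1 and C4 are the two bridgeheads, tied together through C8 and O2. Those two atoms leave in carbon dioxide. The six ring carbons stay behind as a benzene ring, with the methoxy group still on C5.

Now the partner, `CO[C:5]1=[CH:10][C@@H:4]2[CH:7]=[C:9](c3ccccc3)[C@H:1]1[C:8](=O)[O:2]2`. It carries a phenyl group in the same place. One thing differs: the group on C9. C9 stands on neither breaking bond. It is joined to C7 and to C1, and C1 is an end of C1-C8. The change sits next to a reacting bond, then, and I hold on to that.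

From these structures the forecaster reasoned that the departing carbon dioxide would take some negative charge and that the carbon frame would carry partial positive character. The forecaster pictured a phenyl group conjugated with the forming ring and able to spread that charge. It reasoned that this should stabilize the transition state a bit more than the reactant. The forecaster thought that a trifluoromethyl group would work against the positive character and would offer no conjugation. It expected the phenyl member to have the lower barrier, and it expected a definite gap between the two members.

Barriers are counted from the reactant at its lowest located minimum; unless something else is named they are given in electronic energy, in the gas phase, at ωB97M-V/def2-TZVP//B3LYP-D3(BJ)/def2-SVP. On the order of the two members: the blind forecast that the phenyl member would have the lower barrier holds: the barrier in electronic energy above the reactant at its lowest located minimum at ωB97M-V/def2-TZVP//B3LYP-D3(BJ)/def2-SVP in the gas phase for the trifluoromethyl member, 19.6 kcal/mol, is higher than that for the phenyl member, 16.2 kcal/mol. The blind forecast of 1.5 kcal/mol for the gap by which the phenyl member would lie below the other, both barriers taken in electronic energy above the reactant at its lowest located minimum at ωB97M-V/def2-TZVP//B3LYP-D3(BJ)/def2-SVP in the gas phase, came out 1.9 kcal/mol too small, which counts as a hit.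

Set side by side, the barrier in electronic energy above the reactant at its lowest located minimum at ωB97M-V/def2-TZVP//B3LYP-D3(BJ)/def2-SVP in the gas phase of the phenyl member lies 3.4 kcal/mol below that of the trifluoromethyl member.

Now I go to the transition state of each member. By bond order is meant the Wiberg bond order in the IAO basis, by charge the IAO charge, at B3LYP-D3(BJ)/def2-SVP. The breaking bond beside the changed group is C1-C8. The other one is C4-O2. I take their distances and the charges around them across the pair. The two members are about the same in the C1-C8 distance, the C4-O2 distance, the charge on C4, the charge on O2 and the charge on C8, all at the transition state.

Then I compare the two bonds inside each member. At the transition state of the trifluoromethyl member, C1-C8 is less advanced than C4-O2, and C4-O2 is further along than C1-C8 at the transition state of the phenyl member. And where on the path does this point lie? The transition state is early in both members.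

One atom remains, C1, the neighbour of C9. The calculation places -0.21 e on C1 at the transition state of the trifluoromethyl member, and beside it stands -0.19 e on C1 at the transition state of the phenyl member.

Where does the step end? The reaction energy in electronic energy between the separate, relaxed molecules of the two sides at ωB97M-V/def2-TZVP//B3LYP-D3(BJ)/def2-SVP in the gas phase for the phenyl member, -40.7 kcal/mol, is higher than that for the trifluoromethyl member, -42.7 kcal/mol.

One more pair of barriers remains for me to read. The barrier in electronic energy above the reactant at its lowest located minimum at B3LYP-D3(BJ)/def2-SVP in the gas phase for the phenyl member, 11.5 kcal/mol, is lower than that for the trifluoromethyl member, 14.8 kcal/mol.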